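One change only: the methylene next to the ring carries a trifluoromethoxy group in `FC(F)(F)OCC1(Cl)N=N1` and a methoxycarbonyl group in `COC(=O)CC1(Cl)N=N1`. Everything else is shared. Each molecule has a three-membered ring of one carbon and two nitrogens, and that ring carbon also holds a chlorine. The step as drawn for the trifluoromethoxy member: `FC(F)(F)OC[C@@:3]1([Cl:4])[N:1]=[N:8]1>>FC(F)(F)OC[C:3][Cl:4].[N:1]#[N:8]`. Both C3-N1 and C3-N8 break, dinitrogen leaves, and C3 stays behind with Cl4 and the side chain. The methoxycarbonyl member does the same, with the same labels. Where the change sits: C3 loses two bonds, the methylene is bonded to C3, and the varied group hangs on that methylene. So the swap lies further off, one carbon removed from C3.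

Open questions for later me: how high is the barrier in each member, how do the two breaking bonds look at each saddle point, and where does each step end?

Barrier first. The level is ωB97M-V/def2-TZVP//B3LYP-D3(BJ)/def2-SVP in the gas phase and the energies are given in electronic energy, unless something else is named; a barrier is counted from the reactant at its lowest located minimum. Set side by side, going from the trifluoromethoxy member to the methoxycarbonyl member raises the barrier in electronic energy above the reactant at its lowest located minimum at ωB97M-V/def2-TZVP//B3LYP-D3(BJ)/def2-SVP in the gas phase by 4.3 kcal/mol, from 31.4 kcal/mol to 35.7 kcal/mol.

Now the saddle points. Both breaking bonds run from C3, the carbon that holds the side chain. In the drawing the two nitrogens look alike, and I take the bonds by label. Bond orders are Wiberg bond orders in the IAO basis, at B3LYP-D3(BJ)/def2-SVP.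

Take C3-N1 across the pair. C3-N1 at the transition state of the methoxycarbonyl member, 1.76 Å, is shorter than that bond at the transition state of the trifluoromethoxy member, 2.06 Å, and the share of its change in bond order that C3-N1 has made at the transition state of the methoxycarbonyl member, 34%, is smaller than that at the transition state of the trifluoromethoxy member, 50%.

Then C3-N8 across the pair. C3-N8 at the transition state of the trifluoromethoxy member, 1.76 Å, is shorter than that bond at the transition state of the methoxycarbonyl member, 2.07 Å, and the share of its change in bond order that C3-N8 has made at the transition state of the methoxycarbonyl member, 48%, is larger than that at the transition state of the trifluoromethoxy member, 35%.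

Inside each member, the two bonds can be set against each other as well. C3-N1 at the transition state of the trifluoromethoxy member, 2.06 Å, is longer than C3-N8, 1.76 Å, and C3-N8 at the transition state of the methoxycarbonyl member, 2.07 Å, is longer than C3-N1, 1.76 Å. As for the position along the path, the transition state is central in both members.

Where does each step end, with dinitrogen gone and the chlorine-bearing carbon left behind? The reaction energy in electronic energy between the separate, relaxed molecules of the two sides at ωB97M-V/def2-TZVP//B3LYP-D3(BJ)/def2-SVP in the gas phase for the trifluoromethoxy member, 5.5 kcal/mol, is lower than that for the methoxycarbonyl member, 8.6 kcal/mol.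

Does the C3-N8 distance at the transition state go along with the barrier here?

In this pair the lower barrier in electronic energy above the reactant at its lowest located minimum at ωB97M-V/def2-TZVP//B3LYP-D3(BJ)/def2-SVP in the gas phase goes with the shorter C3-N8 distance at the transition state.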